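At the reactant end of the path, trust only the drawing: the nitrone and the alkene are two separate molecules, with no bond between them. A sceptic asks to see the whole change written out: `CC[N+:1](=[CH2:4])[O-:3].O=C/[CH:7]=[CH:6]/C(F)(F)F>>CC[N:1]1[CH2:4][C@H:7](C=O)[C@@H:6](C(F)(F)F)[O:3]1`.

The step drawn here, read from left to right, is a 1,3-dipolar cycloaddition of a nitrone to an alkene.

Check the atoms one by one. In the nitrone `[CH2:4]=[N+:1]([O-:3])CC`, N1 carries the ethyl group and the formal positive charge, O3 carries the formal negative charge, and C4 is a methylene end joined to N1 by a double bond. Both O3 and C4 are bonded to N1. In the alkene `O=C/[CH:7]=[CH:6]/C(F)(F)F`, C7 carries the formyl group and C6 carries the trifluoromethyl group. Which atom meets which is a matter of the drawing: two bonds form, C4-C7 and O3-C6. C4-N1 drops to a single bond, and C7-C6 drops to a single bond. The drawn product `CC[N:1]1[CH2:4][C@H:7](C=O)[C@@H:6](C(F)(F)F)[O:3]1` holds a ring of five atoms, N1, C4, C7, C6 and O3, with the ethyl group on N1, and it has stereocentres at C7 and C6. N1 and O3 carry no formal charge there. The transition state studied here is endo, with formyl as the reference group, and s-cis.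

Two conventions need fixing ahead of any number. Here energies are given in electronic energy at B3LYP-D3(BJ)/def2-SVP in the gas phase and a barrier is counted from the complex of the two partners, unless something else is named, and by bond order is meant the Wiberg bond order in the IAO basis, by charge the IAO charge.

How far apart do C4 and C7 stand, and O3 and C6, at the near end of the stretch? 4% into the stretch of the path in which the bonds change, the electronic energy at B3LYP-D3(BJ)/def2-SVP in the gas phase stands at 1.5 kcal/mol above the complex of the two partners; C4-C7 is 2.73 Å long (bond order 0.08), O3-C6 is 2.28 Å long (0.15).

Where does the transition state lie? 50% of the stretch of the path in which the bonds change lies before the transition state.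

And how far have the two forming bonds changed at that saddle point? The two forming bonds have made 40% of their change in bond order at the transition state, on average: by that measure (under 40% early, over 60% late) it is central; where it lies on the way, in per cent of the stretch, is another measure.

How high does the saddle point stand? The climb comes out as a barrier of 7.4 kcal/mol at B3LYP-D3(BJ)/def2-SVP in the gas phase, in electronic energy, above the complex of the two partners. A sceptic wants a second level right beside it, and that gives a barrier of 8.4 kcal/mol at ωB97M-V/def2-TZVP//B3LYP-D3(BJ)/def2-SVP in the gas phase, in electronic energy, above the complex of the two partners. The path runs in one stage.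

Near the close of the stretch, how long are C4-C7 and O3-C6? 98% into the stretch of the path in which the bonds change, the electronic energy at B3LYP-D3(BJ)/def2-SVP in the gas phase stands at 14.4 kcal/mol below the complex of the two partners; C4-C7 is 1.67 Å long (bond order 0.88), O3-C6 is 1.48 Å long (0.91).

Take care: the point at 98% of that stretch is not the path's end: its energy stands 6.0 kcal/mol above the minimum at the product end of the path. The whole step comes with a -20.4 kcal/mol reaction energy at B3LYP-D3(BJ)/def2-SVP in the gas phase, in electronic energy, between the minima at the two ends of the path.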